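`c1ccc(O[C@H:8]([CH2:2][CH:3]=[CH2:9])[CH:6]=[CH2:1])cc1>>c1ccc(O/[CH:8]=[CH:6]/[CH2:1][CH2:9][CH:3]=[CH2:2])cc1`

`FC(F)[C@@H:8]([CH2:2][CH:3]=[CH2:9])[CH:6]=[CH2:1]>>FC(F)/[CH:8]=[CH:6]/[CH2:1][CH2:9][CH:3]=[CH2:2]`

Read from left to right, both reactions drawn here are of one class: each is a Cope rearrangement.

What stays the same in both reactions is a chain of six carbon atoms running C1, C6, C8, C2, C3, C9. Each reactant is an open-chain diene. Its two double bonds lie at the ends of this chain: C1 and C6 form a vinyl unit on C8, and C3 and C9 belong to an allyl unit joined to C8 through C2. C8 is a stereocentre carrying one hydrogen and the varied group. In the phenoxy member and the difluoromethyl member alike, C9-C1 forms between the two chain ends and C2-C8 breaks in the same step. C6-C1 drops to a single bond and C9-C3 drops to a single bond, while C8-C6 rises to a double bond and C3-C2 rises to a double bond. The one group that is changed sits on C8, one of the two atoms of the bond that breaks. The phenoxy member has a phenyl ring attached to C8 through oxygen; the difluoromethyl member has a carbon bearing two fluorine atoms and one hydrogen attached to C8 directly. Each product is again an open-chain diene: C3-C2 is its terminal double bond, C8-C6 is a trans double bond carrying the varied group on C8, and C9-C1 is the single bond at the centre of the chain, which now runs C2, C3, C9, C1, C6, C8.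

The numbers compared are electronic energies in the gas phase; the geometries come from B3LYP-D3(BJ)/def2-SVP for both levels; for either member a barrier is the height above the reactant at its lowest located minimum; a gap is called only where it is larger than 1.0 kcal/mol.

For the phenoxy member the barrier at M06-2X/def2-TZVP is 36.5 kcal/mol, for the difluoromethyl member it is 35.4 kcal/mol; the gap is 1.1 kcal/mol, and the lower barrier is the difluoromethyl member's.

The phenoxy member's barrier stands at 39.0 kcal/mol and the difluoromethyl member's at 37.8 kcal/mol at ωB97M-V/def2-TZVP: the difluoromethyl member has the lower barrier, by 1.2 kcal/mol.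

Set against M06-2X/def2-TZVP, ωB97M-V/def2-TZVP moves the phenoxy member's barrier by +2.5 kcal/mol and the difluoromethyl member's by +2.4 kcal/mol; taken as the difluoromethyl member's barrier less the phenoxy member's, the gap is -1.1 kcal/mol at M06-2X/def2-TZVP and -1.2 kcal/mol at ωB97M-V/def2-TZVP, a move of 0.1 kcal/mol.

For the 249 pairs counted in this class, which 192 reactions make up, a gap moves by 0.3 kcal/mol in the median where a barrier moves by 2.4 kcal/mol (sizes alone), and by 0.5 kcal/mol or less in eight pairs of ten; of the 147 pairs whose gap is called at M06-2X/def2-TZVP, the order at ωB97M-V/def2-TZVP is the same in 133, the reverse in none and too close to call in 14; this pair is among those counted.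

Where a further pair of the class comes in, the gap at ωB97M-V/def2-TZVP is usually found within 0.5 kcal/mol of the gap at M06-2X/def2-TZVP; the barriers themselves move at least twice as far: 2.4 kcal/mol in the median against 0.3 kcal/mol; what is counted is what the change of level does to a pair's gap, not the error of either level.

Here the gap moves by 0.1 kcal/mol, which is within the allowance of 0.5 kcal/mol; the difluoromethyl member has the lower barrier at M06-2X/def2-TZVP and at ωB97M-V/def2-TZVP alike: the order holds.

How often such an estimate holds was counted on some computed cases of the class; for further cases it may hold less often.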